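The bonds to make and break can be read from the labels on the reaction as drawn: `COC[C@@H:2](C)[CH2:5][N+:4](C)(C)[O-:3]>>COC[C:2](C)=[CH2:5].C[N:4](C)[OH:3]`. The step drawn here, read from left to right, is a Cope elimination. H2-O3 forms. H2-C2 and C5-N4 break. H2 passes from C2 to O3, and C2-C5 rises to a double bond. The reactant `COC[C@@H:2](C)[CH2:5][N+:4](C)(C)[O-:3]` is an amine oxide: N4 bears a formal positive charge and O3 a formal negative charge. Besides O3, N4 holds two methyl groups and the methylene carbon C5, which has two hydrogens and links N4 to C2. C2 carries H2, a methyl group, a methoxymethyl group and C5, four different substituents, and the drawing fixes its configuration. In the alkene `[CH2:5]=[C:2](C)COC`, C5 is a methylene end, and C2 bears the methyl and methoxymethyl groups and is no longer a stereocentre. The other product, `C[N:4](C)[OH:3]`, is a neutral hydroxylamine with two methyl groups on N4 and the former H2 on O3. No structure was relaxed in a solvent model: each such model acts on the gas-phase geometries as they are; the zero of every barrier is the reactant at its lowest located minimum; one level serves throughout, B3LYP-D3(BJ)/def2-SVP, and the energies are electronic. For this step a barrier of 19.0 kcal/mol in the gas phase stands beside one of 22.0 kcal/mol in a conductor-like polarizable continuum model of toluene: a change of +3.0 kcal/mol. Taking the 73 counted steps of the class together, the shift of the barrier has +2.4 kcal/mol as its median and +1.4 kcal/mol to +3.0 kcal/mol as the span of eight in ten; this step, itself counted, lies at the upper edge of that span. Where a further step of this class comes in, its barrier in the gas phase plus 2.4 kcal/mol stands for the one in the conductor-like model of toluene, the margin being 1.0 kcal/mol (so far does the span reach from its median); no error of a continuum model is in that margin, only the spread of the shift. Worked through for this step, 19.0 kcal/mol plus 2.4 kcal/mol equals 21.4 kcal/mol; computed in the conductor-like model of toluene, the barrier is 22.0 kcal/mol, and that leaves 0.6 kcal/mol, inside the margin; the barrier in the gas phase, left as it is, lies 3.0 kcal/mol from the value computed in the conductor-like model of toluene. This step's gas-phase barrier is better taken from ωB97M-V/def2-TZVP, which on the same geometries gives 28.8 kcal/mol.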